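The trifluoromethoxy member is drawn as `FC(F)(F)OC[C@@:7]1([Cl:2])[N:3]=[N:1]1>>FC(F)(F)OC[C:7][Cl:2].[N:3]#[N:1]`, and the isopropoxy member as `CC(C)OC[C@@:7]1([Cl:2])[N:3]=[N:1]1>>CC(C)OC[C:7][Cl:2].[N:3]#[N:1]`. Each of the two reactions drawn here, read from left to right, is a loss of dinitrogen from a diazirine to a carbene.

A single group separates the two structures: the trifluoromethoxy member has a trifluoromethoxy group where the isopropoxy member has an isopropoxy group. Beyond the oxygen of that group, the trifluoromethoxy member has a carbon with three fluorine atoms, and the isopropoxy member a carbon with two methyl groups and a hydrogen. Each reactant is built on the same three-membered ring of C7, N3 and N1, with N3 and N1 joined by a double bond as drawn. Outside the ring, C7 carries the chlorine atom Cl2 and a methylene carbon, and that methylene carbon carries the oxygen of the varied group. The changed group stands further off from the reacting atoms: one methylene carbon lies between its oxygen and C7. In both members the drawn reaction breaks C7-N3 and C7-N1, and no new bond forms between separate atoms. The N3-N1 bond, double as drawn in the ring, is triple as drawn in the product dinitrogen. The other product is the carbene, in which C7 is bonded to Cl2 and the methylene carbon alone.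

No structure is optimised anew for the other kind of energy: geometries and harmonic frequencies are those of B3LYP-D3(BJ)/def2-SVP; gaps of 1.0 kcal/mol or less are left uncalled; for either member a barrier is the height above the reactant at its lowest located minimum; all barriers here come from one level, B3LYP-D3(BJ)/def2-SVP, in the gas phase; for the free energies every molecule counts as an ideal gas at 1 atm and 298.15 K. The trifluoromethoxy member's barrier stands at 31.8 kcal/mol and the isopropoxy member's at 34.8 kcal/mol in electronic energy: the two lie 3.0 kcal/mol apart, and the trifluoromethoxy member has the lower barrier. The barriers in free energy are 30.1 kcal/mol for the trifluoromethoxy member and 31.8 kcal/mol for the isopropoxy member, a gap of 1.7 kcal/mol with the trifluoromethoxy member as the lower. Going from electronic energy to free energy, the barrier of the trifluoromethoxy member moves by -1.7 kcal/mol, that of the isopropoxy member by -3.0 kcal/mol; the gap, the isopropoxy member's barrier less the trifluoromethoxy member's, goes from +3.0 kcal/mol to +1.7 kcal/mol: a move of 1.3 kcal/mol. With 102 pairs of 78 reactions of this class counted, the same change of the kind of energy moves a barrier by 2.3 kcal/mol in the median and a pair's gap by 0.5 kcal/mol, sizes without sign; eight of ten gaps move by 1.2 kcal/mol or less; counted over the 60 pairs whose gap is called in electronic energy: the same order in free energy in 50, the other order in none, too close to call in 10; the count holds this pair too. As for a further pair of this class, the gap in free energy is usually found within 1.2 kcal/mol of the gap in electronic energy; the barriers themselves move at least twice as far: 2.3 kcal/mol in the median against 0.5 kcal/mol; the 1.2 kcal/mol comes from the spread of the gaps' moves and holds nothing of the error of the harmonic treatment. This pair's own move of the gap, 1.3 kcal/mol, lies beyond the 1.2 kcal/mol of eight in ten; the pair's order holds: the trifluoromethoxy member has the lower barrier in electronic energy and in free energy.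

How often such an estimate holds was counted on some computed cases of the class; for further cases it may hold less often.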